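In `FC(F)(F)[C:3]#[N+:9][O-:4].COC(=O)[C:6]#[C:8]C(F)(F)F>>COC(=O)[c:6]1[c:3](C(F)(F)F)[n:9][o:4][c:8]1C(F)(F)F`, trifluoromethyl groups sit on C3 and on C8, and a methyl ester group sits on C6. The step drawn here, read from left to right, is a 1,3-dipolar cycloaddition of a nitrile oxide to an alkyne.

What does each partner bring to the reacting atoms? The nitrile oxide `[O-:4][N+:9]#[C:3]C(F)(F)F` brings a chain of three atoms, C3, N9 and O4. C3 is triply bonded to N9, N9 carries a formal positive charge, and O4, singly bonded to N9, carries a formal negative charge. Its one substituent is the trifluoromethyl group on C3.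

The alkyne `COC(=O)[C:6]#[C:8]C(F)(F)F` brings two atoms, C6 and C8, joined by a triple bond. Neither carries a hydrogen: the ester group is attached to C6 through its carbonyl carbon, and a trifluoromethyl group is attached to C8.

Which atoms join? C3 of the nitrile oxide bonds to C6 of the alkyne, and O4 bonds to C8. Two new bonds form in this step: C3-C6 and O4-C8. The carbon end of the three-atom chain thus meets the alkyne carbon bearing the ester group, and its oxygen end meets the alkyne carbon bearing the trifluoromethyl group. At the saddle point the reacting atoms form a ring of five atoms.

What becomes of the triple bonds? C3-N9 and C6-C8, both triple as drawn in the reactants, each drop to a double bond.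

What is new in the product? The molecule `COC(=O)[c:6]1[c:3](C(F)(F)F)[n:9][o:4][c:8]1C(F)(F)F` is an isoxazole, with a five-membered ring closed by C3-C6 and O4-C8. It carries no formal charges. C3 and C8 keep their trifluoromethyl groups, C6 keeps the ester group between them, and N9 and O4 bear no substituent.

Both barriers are electronic energies in the gas phase, counted from the separated molecules, on geometries from B3LYP-D3(BJ)/def2-SVP. At B3LYP-D3(BJ)/def2-SVP this step's barrier is 6.0 kcal/mol, at B3LYP-D3(BJ)/def2-TZVP 10.2 kcal/mol: a move by +4.2 kcal/mol. Of its class 107 steps are computed alike: for them that move has a median of +2.8 kcal/mol, and eight of ten lie between +2.2 kcal/mol and +3.7 kcal/mol: this step lies over the upper end of that span. A next step of this class computed alike: its barrier at B3LYP-D3(BJ)/def2-SVP plus the class's median, give or take 0.9 kcal/mol, is what to expect at B3LYP-D3(BJ)/def2-TZVP: it held in eight of ten or more of these steps. For this step the sum did not come within the allowance: 8.8 kcal/mol, 1.4 kcal/mol from its barrier at B3LYP-D3(BJ)/def2-TZVP.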